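Take the bonds in `C[N:6]1[CH2:1][C@:8](C)(c2ccc(F)cc2)[C:7]1=O>>C[N:6]=[C:7]=O.C[C:8](c1ccc(F)cc1)=[CH2:1]`: C8-C7 breaks and C1-N6 breaks. Those are the two bonds that go, and both belong to the ring. No bond forms between atoms that were apart in the drawing; the gain lies in bonds that are already there. C8-C1 rises to a double bond, and N6-C7 rises to a double bond.

The starting material `C[N:6]1[CH2:1][C@:8](C)(c2ccc(F)cc2)[C:7]1=O` is a four-membered ring of N6, C1, C8 and C7. C7 carries the carbonyl oxygen, N6 carries a methyl group, C1 is a methylene, and C8 carries a methyl group and a fluorophenyl group. On the right, `C[N:6]=[C:7]=O` holds N6 and C7, and `[CH2:1]=[C:8](C)c1ccc(F)cc1` holds C1 and C8. As drawn, from left to right, this step is a [2+2] cycloreversion of a beta-lactam to an alkene and an isocyanate.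

A synthetic chemist wants a few plain answers from a calculation on this step. How high is the barrier? How much does that figure differ from one level to another? And how do the two sides of the drawing stand against each other?

The saddle point and the minima on both sides were optimised at B3LYP-D3(BJ)/def2-SVP, in the gas phase. Every other level here is a single point on those geometries. Unless something else is named, barriers are counted from the reactant at its lowest located minimum and given in electronic energy, in the gas phase, at B3LYP-D3(BJ)/def2-SVP.

The shifts come ahead of the barriers themselves. On the first of the two single points, with B3LYP-D3(BJ)/def2-SVP as the reference, M06-2X/def2-TZVP//B3LYP-D3(BJ)/def2-SVP gives a barrier, counted from the reactant at its lowest located minimum, that is 2.1 kcal/mol higher, in electronic energy in the gas phase. The second single point uses the same structures, and here with B3LYP-D3(BJ)/def2-SVP as the reference, ωB97X-D/def2-SVP//B3LYP-D3(BJ)/def2-SVP gives a barrier, counted from the reactant at its lowest located minimum, that is 9.5 kcal/mol higher, in electronic energy in the gas phase.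

Anyone planning around this step wants the barriers themselves, taken in the same order. The geometry's own level shows a barrier that comes to 57.2 kcal/mol above the reactant at its lowest located minimum, in electronic energy at B3LYP-D3(BJ)/def2-SVP in the gas phase. The first single point gives a barrier that comes to 59.3 kcal/mol above the reactant at its lowest located minimum, in electronic energy at M06-2X/def2-TZVP//B3LYP-D3(BJ)/def2-SVP in the gas phase. The second single point yields a barrier that comes to 66.7 kcal/mol above the reactant at its lowest located minimum, in electronic energy at ωB97X-D/def2-SVP//B3LYP-D3(BJ)/def2-SVP in the gas phase.

Now the two sides of the drawing, the ring on the left and the pair of molecules on the right. The geometry's own level has a reaction energy of 16.8 kcal/mol between the separate, relaxed molecules of the two sides, in electronic energy at B3LYP-D3(BJ)/def2-SVP in the gas phase. The first single point shows a reaction energy of 13.8 kcal/mol between the separate, relaxed molecules of the two sides, in electronic energy at M06-2X/def2-TZVP//B3LYP-D3(BJ)/def2-SVP in the gas phase. The second single point comes out with a reaction energy of 23.6 kcal/mol between the separate, relaxed molecules of the two sides, in electronic energy at ωB97X-D/def2-SVP//B3LYP-D3(BJ)/def2-SVP in the gas phase.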